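`C[C:9]#[N+:1][CH2-:3].CC[C:6]#[CH:5]>>CC[C:6]1=[CH:5][CH2:3][N:1]=[C:9]1C`

`C[C:9]#[N+:1][CH2-:3].CCO[C:6]#[CH:5]>>CCO[C:6]1=[CH:5][CH2:3][N:1]=[C:9]1C`

Each of the two reactions drawn here, read from left to right, is a 1,3-dipolar cycloaddition of a nitrile ylide to an alkyne.

Only one thing changes: the group on alkyne carbon C6 is ethyl in the ethyl member and ethoxy, bound through its oxygen, in the ethoxy member. The rest of the drawing is identical. The nitrile ylide is the same molecule in both: C9 carries a methyl group and is triply bonded to N1, which holds the positive charge, and C3 is the methylene end with the negative charge. Each alkyne is terminal, with the hydrogen on C5. Two bonds form, C9-C6 and C3-C5, and none breaks. C6-C5 is drawn triple in the alkyne and double in the product, and C9-N1 likewise goes from triple to double. The changed group therefore sits directly on an atom that gains a bond. Each product is a five-membered ring of C9, N1, C3, C5 and C6, with two ring double bonds.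

The zero of both barriers is the separated molecules; each structure is the one optimised in the gas phase, with the solvent model added by a single-point calculation; the numbers compared are electronic energies at B3LYP-D3(BJ)/def2-SVP; no lower barrier is named where the two lie within 1.0 kcal/mol.

For the ethyl member the barrier in the gas phase is 6.4 kcal/mol, for the ethoxy member it is 4.7 kcal/mol; between the two lies a gap of 1.7 kcal/mol, the ethoxy member being the lower.

The ethyl member's barrier stands at 7.3 kcal/mol and the ethoxy member's at 5.8 kcal/mol in a conductor-like polarizable continuum model of toluene, a gap of 1.5 kcal/mol with the ethoxy member as the lower.

From the gas phase to the conductor-like model of toluene the ethyl member's barrier moves by +0.9 kcal/mol and the ethoxy member's by +1.1 kcal/mol; taken as the ethoxy member's barrier less the ethyl member's, the gap is -1.7 kcal/mol in the gas phase and -1.5 kcal/mol in the conductor-like model of toluene, a move of 0.2 kcal/mol.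

With 242 pairs of 245 reactions of this class counted, a single barrier moves by a median of 1.0 kcal/mol, the gap of a pair by a median of 0.2 kcal/mol, signs left aside; eight of ten gaps stay within 0.5 kcal/mol; of the 167 pairs with a called gap in the gas phase the order is the same in the conductor-like model of toluene for 159, the other way round for none and too close to call for 8; this pair is one of those counted.

As for a further pair of this class, what the gap is in the gas phase serves as the estimate in the conductor-like model of toluene, and eight of ten stay within 0.5 kcal/mol of that; against a gap's 0.2 kcal/mol, a barrier's own median move is 1.0 kcal/mol: twice as much or more; what is counted is what the change of medium does to a pair's gap, not the error of the continuum model.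

This pair's own move of the gap, 0.2 kcal/mol, lies within the 0.5 kcal/mol that covers eight cases of ten; the ethoxy member has the lower barrier in the gas phase and in the conductor-like model of toluene alike: the order holds.

How often such an estimate holds was counted on some computed cases of the class; for further cases it may hold less often.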